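`C=CC/[N+:1]([O-:3])=[CH:5]/c1ccccc1.[CH2:8]=[S:2]`

Five atoms form the ring in which the bonds change: N1, O3, C8, S2 and C5. The reaction as drawn is `C=CC/[N+:1]([O-:3])=[CH:5]/c1ccccc1.[CH2:8]=[S:2]>>C=CC[N:1]1[O:3][CH2:8][S:2][C@H:5]1c1ccccc1`. As drawn, from left to right, this step is a 1,3-dipolar cycloaddition of a nitrone to a thiocarbonyl group.

In the nitrone, N1 carries a formal positive charge and has three neighbours: O3, which bears a formal negative charge; C5, joined to N1 by a double bond; and the methylene end of an allyl group. C5 holds a phenyl group and one hydrogen. In the thiocarbonyl compound, C8 is a methylene carbon joined by a double bond to S2. O3, N1 and C5 make a chain of three atoms, and its two ends, O3 and C5, each receive one atom of the thiocarbonyl group. Two bonds form: C5-S2 and O3-C8. C5-N1 drops to a single bond, and S2-C8 drops to a single bond. Sulfur ends up on the carbon that bears the phenyl group, and C8 ends up between O3 and S2. On the right, N1 still bears the allyl group, and neither N1 nor O3 carries a formal charge. C5 is now a stereocentre, drawn with one configuration. The carbon-carbon double bond of the allyl group stands alike on both sides of the arrow.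

The account now turns from the drawing to the calculation. What follows is electronic energy at B3LYP-D3(BJ)/def2-SVP in the gas phase, with each barrier counted from the complex of the two partners, wherever nothing else is named. The charges are IAO charges and the bond orders are of Wiberg's kind, in the IAO basis.

The atom pairs to look at are C5 with S2 and O3 with C8: once 3% of the stretch of the path in which the bonds change lies behind, the electronic energy at B3LYP-D3(BJ)/def2-SVP in the gas phase has come to 0.7 kcal/mol above the complex of the two partners; C5-S2 measures 2.88 Å (bond order 0.09), O3-C8 measures 2.36 Å (0.17). How high is the transition state? The calculation gives a 2.8 kcal/mol barrier at B3LYP-D3(BJ)/def2-SVP in the gas phase, in electronic energy, above the complex of the two partners. Beside it stands a 3.2 kcal/mol barrier at ωB97M-V/def2-TZVP//B3LYP-D3(BJ)/def2-SVP in the gas phase, in electronic energy, above the complex of the two partners. Where on the path does the transition state lie? 38% of the stretch of the path in which the bonds change lies before the transition state. How far have the two forming bonds come at that point? At the transition state the two forming bonds stand, on average, at 33% of their change in bond order; under 40% counts as early and over 60% as late, so it is early; the per cent of the stretch measures something else, the place on the way. The path has a single stage.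

The bonds to look at again are C5-S2 and O3-C8: once 76% of the stretch of the path in which the bonds change lies behind, the electronic energy at B3LYP-D3(BJ)/def2-SVP in the gas phase has come to 5.8 kcal/mol below the complex of the two partners; C5-S2 measures 2.28 Å (bond order 0.63), O3-C8 measures 1.50 Å (0.87). The point at 76% of that stretch is not the path's end: its energy stands 9.3 kcal/mol above the minimum at the product end of the path. The whole step carries a -15.1 kcal/mol reaction energy at B3LYP-D3(BJ)/def2-SVP in the gas phase, in electronic energy, between the minima at the two ends of the path. With the geometries unchanged, a better level, ωB97M-V/def2-TZVP, gives this step a reaction energy of -24.3 kcal/mol.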